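`C[C:1](C(F)(F)F)=[CH2:2].Fc1c(F)c(F)c([C:8](=[O:9])[O:6][OH:7])c(F)c1F>>C[C@@:1]1(C(F)(F)F)[CH2:2][O:7]1.Fc1c(F)c(F)c([C:8]([OH:9])=[O:6])c(F)c1F`

`C[C:1](Br)=[CH2:2].Fc1c(F)c(F)c([C:8](=[O:9])[O:6][OH:7])c(F)c1F>>C[C@@:1]1(Br)[CH2:2][O:7]1.Fc1c(F)c(F)c([C:8]([OH:9])=[O:6])c(F)c1F`

Read from left to right, both reactions drawn here are of one class: each is an epoxidation of an alkene by a peracid (the Prilezhaev reaction).

In both reactions the oxidant is one and the same peracid, a perbenzoic acid whose ring carries five fluorine atoms; its peracid group runs from the carbonyl carbon C8, double-bonded to O9, through O6 to O7, which bears H7. In both reactions the other partner is an alkene in which C2 is a methylene end, double-bonded to C1, and C1 bears a methyl group. In the trifluoromethyl member and in the bromo member alike, O7 binds both alkene carbons: C2-O7 and C1-O7 form, so a three-membered ring of C1, C2 and O7 closes. C2-C1 drops to a single bond. O7-O6 breaks, O7-H7 breaks, and H7-O9 forms. C8-O9 drops to a single bond, and O6-C8 rises to a double bond. The one group that is changed is the second substituent on C1: a trifluoromethyl group in the trifluoromethyl member, a bromine atom in the bromo member. This group sits directly on C1, an atom of the reacting double bond and the atom at which the new bond C1-O7 forms. Each reaction gives two products: an epoxide that bears the methyl group and the changed group on C1, and a benzoic acid whose ring keeps its five fluorine atoms, with the former H7 on O9 and with O6 as its carbonyl oxygen.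

For either member a barrier is the height above the separated molecules; the barriers are told at B3LYP-D3(BJ)/def2-SVP, in the gas phase, all of them; two barriers that lie 1.0 kcal/mol or less apart count as too close to call; both kinds of energy rest on the geometries computed at B3LYP-D3(BJ)/def2-SVP, and the harmonic frequencies are computed there too; for the free energies every molecule counts as an ideal gas at 1 atm and 298.15 K; two freely moving molecules have become one body at the saddle point, which trades translation and rotation for vibration, and the free energy counts this trade where the electronic energy does not. The trifluoromethyl member's barrier stands at 12.8 kcal/mol and the bromo member's at 11.9 kcal/mol in electronic energy: 0.9 kcal/mol apart, and so too close to call. In free energy one finds a barrier of 23.6 kcal/mol for the trifluoromethyl member and of 22.5 kcal/mol for the bromo member; between the two lies a gap of 1.1 kcal/mol, the bromo member being the lower. With the change of the kind of energy the trifluoromethyl member's barrier moves by +10.8 kcal/mol and the bromo member's by +10.6 kcal/mol; taken as the bromo member's barrier less the trifluoromethyl member's, the gap is -0.9 kcal/mol in electronic energy and -1.1 kcal/mol in free energy, a move of 0.2 kcal/mol. Across 551 counted pairs of 404 reactions in this class, the same change of the kind of energy moves a barrier by 10.9 kcal/mol in the median and a pair's gap by 0.3 kcal/mol, sizes without sign; eight of ten gaps move by 0.8 kcal/mol or less; among the 390 pairs with a called gap in electronic energy the order is the same in free energy for 361, the other way round for none and too close to call for 29; the count holds this pair too. Turning to a further pair of the class, the gap in electronic energy stands for the gap in free energy, give or take 0.8 kcal/mol in eight cases of ten; against a gap's 0.3 kcal/mol, a barrier's own median move is 10.9 kcal/mol: twice as much or more; these numbers leave aside how near the harmonic treatment comes to the truth. For this pair the gap's move is 0.2 kcal/mol: within the 0.8 kcal/mol of eight in ten; and an order that cannot be called in electronic energy is called in free energy: the lower barrier is the bromo member's.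

How often such an estimate holds was counted on some computed cases of the class; for further cases it may hold less often.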